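`O=C1CC[N+:6](=[CH2:2])[N-:3]1.C[CH:8]=[CH2:9]`

Both reactions start from the same cyclic partner, a five-membered ring, `O=C1CC[N+:6](=[CH2:2])[N-:3]1`, with a formal positive charge on N6, a formal negative charge on N3 and the methylene carbon C2 attached to N6. Both also use an alkene whose carbons are C8 and C9. The methyl member runs as `O=C1CC[N+:6](=[CH2:2])[N-:3]1.C[CH:8]=[CH2:9]>>C[C@@H:8]1[N:3]2C(=O)CC[N:6]2[CH2:2][CH2:9]1`: C2-C9 forms, N3-C8 forms, C2-N6 drops to a single bond and C9-C8 drops to a single bond.

The one change sits on the alkene: C8 carries a methyl group in `[CH2:9]=[CH:8]C` and a trifluoroacetyl group in `[CH2:9]=[CH:8]C(=O)C(F)(F)F`. The varied group therefore stands directly on an atom that gains a bond, and C9, the neighbouring carbon, gains the other one. How high is the barrier in each member? How do the two forming bonds stand at each transition state, and where does each step end?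

The setting, unless another is named: electronic energy, ωB97M-V/def2-TZVP//B3LYP-D3(BJ)/def2-SVP, the gas phase, with a barrier measured from the separated molecules. The members are compared by their endo transition states, and the exo ones are left out. In the calculation, from the methyl member to the trifluoroacetyl member the barrier in electronic energy above the separated molecules at ωB97M-V/def2-TZVP//B3LYP-D3(BJ)/def2-SVP in the gas phase goes down by 9.5 kcal/mol, from 10.1 kcal/mol to 0.6 kcal/mol.

The group stands on C8. How long is N3-C8 at each transition state? In the optimised structures, N3-C8 at the transition state of the methyl member, 2.37 Å, is shorter than that bond at the transition state of the trifluoroacetyl member, 2.63 Å. And at the other end of the alkene? There, C2-C9 at the transition state of the methyl member, 2.12 Å, is longer than that bond at the transition state of the trifluoroacetyl member, 2.05 Å.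

The bond orders are of Wiberg's kind, in the IAO basis, at B3LYP-D3(BJ)/def2-SVP. On that scale, the mean share of their change in bond order that the two forming bonds have made at the transition state of the methyl member, 34%, is larger than that at the transition state of the trifluoroacetyl member, 28%. For the two bonds within one member, at the transition state of the trifluoroacetyl member, N3-C8 is less advanced than C2-C9. How evenly do the two bonds change? The synchronicity at the transition state of the methyl member, 0.77, is larger than that at the transition state of the trifluoroacetyl member, 0.46. Where on the path does each saddle point stand? The transition state is early in both members.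

Where does each step end? In the computed energies of the two sides, the reaction energy in electronic energy between the separate, relaxed molecules of the two sides at ωB97M-V/def2-TZVP//B3LYP-D3(BJ)/def2-SVP in the gas phase for the trifluoroacetyl member, -43.7 kcal/mol, is higher than that for the methyl member, -46.7 kcal/mol. Read at the level of the geometry optimisation, the barrier in electronic energy above the separated molecules at B3LYP-D3(BJ)/def2-SVP in the gas phase for the methyl member, 4.7 kcal/mol, is higher than that for the trifluoroacetyl member, -7.4 kcal/mol.

And the C2-C9 distance at the transition state: does it go along with the barrier here?

In this pair the lower barrier in electronic energy above the separated molecules at ωB97M-V/def2-TZVP//B3LYP-D3(BJ)/def2-SVP in the gas phase goes with the shorter C2-C9 distance at the transition state.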